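`OC[c:9]1[n:1][n:10][cH:6][n:7][n:3]1.C1CC1[CH:4]=[CH2:5]`

Two bonds have to be made, C9-C4 and C6-C5; here is the whole claim, to be checked atom by atom: `OC[c:9]1[n:1][n:10][cH:6][n:7][n:3]1.C1CC1[CH:4]=[CH2:5]>>OC[C@:9]12[N:1]=[N:10][C@H:6]([N:7]=[N:3]1)[CH2:5][C@@H:4]2C1CC1`. The step drawn here, read from left to right, is a Diels-Alder reaction of an azine with an alkene or allene. The six-membered ring of `OC[c:9]1[n:1][n:10][cH:6][n:7][n:3]1` has two carbons and four nitrogens and carries a hydroxymethyl group. That group stands on C9, and C6 bears a hydrogen. C9 and C6 are linked through N1 and N10 on one path round the ring and through N3 and N7 on the other. The alkene `[CH2:5]=[CH:4]C1CC1` has a cyclopropyl ring on C4, and C5 is its methylene end. The reacting carbons are C9 and C6 of the ring, C4 and C5 of the alkene.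

Now check the drawn product, `OC[C@:9]12[N:3]=[N:7][C@H:6]([CH2:5][C@@H:4]1C1CC1)[N:10]=[N:1]2`: C9 is joined to C4, C6 is joined to C5, and C9 and C6 are bridgeheads linked through three bridges. C4-C5 drops to a single bond. N1-N10 rises to a double bond, and so does N3-N7. C9-N1, C9-N3, N10-C6 and N7-C6 each drop to a single bond. The cyclopropyl ring and the hydroxymethyl group stay as drawn on both sides. The drawing fixes where the atoms end up; distances and heights along the way have to come from the calculation.

Unless the sentence names something else, read every energy as electronic energy at B3LYP-D3(BJ)/def2-SVP in the gas phase and every barrier as measured from the complex of the two partners. Likewise, by bond order is meant the Wiberg bond order in the IAO basis, by charge the IAO charge.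

What separates C9 from C4, and C6 from C5, on the climb? 25% into the stretch of the path in which the bonds change, the electronic energy at B3LYP-D3(BJ)/def2-SVP in the gas phase stands at 9.8 kcal/mol above the complex of the two partners; C9-C4 is 2.54 Å long (bond order 0.10), C6-C5 is 2.37 Å long (0.15).

And the transition state that C9, C4, C6 and C5 have to pass: where does it lie? The transition state lies at 51% of the stretch of the path in which the bonds change.

How far have C9-C4 and C6-C5 come there, by bond order? The two forming bonds have made 38% of their change in bond order at the transition state, on average: by that measure (under 40% early, over 60% late) it is early; where it lies on the way, in per cent of the stretch, is another measure.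

How high does it stand? The calculation finds a barrier that comes to 14.4 kcal/mol in electronic energy above the complex of the two partners at B3LYP-D3(BJ)/def2-SVP in the gas phase. Beside it stands a barrier that comes to 16.7 kcal/mol in electronic energy above the complex of the two partners at ωB97M-V/def2-TZVP//B3LYP-D3(BJ)/def2-SVP in the gas phase. The path has a single stage.

Past that transition state, what do C9-C4 and C6-C5 show? 98% into the stretch of the path in which the bonds change, the electronic energy at B3LYP-D3(BJ)/def2-SVP in the gas phase stands at 10.3 kcal/mol below the complex of the two partners; C9-C4 is 1.76 Å long (bond order 0.82), C6-C5 is 1.58 Å long (0.92).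

Careful: the point at 98% of that stretch is not the path's end: its energy stands 6.9 kcal/mol above the minimum at the product end of the path. The step as drawn carries a reaction energy of -17.2 kcal/mol in electronic energy between the minima at the two ends of the path at B3LYP-D3(BJ)/def2-SVP in the gas phase. With the geometries unchanged, a better level, ωB97M-V/def2-TZVP, gives this step a reaction energy of -23.2 kcal/mol.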